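Reading `CCOC(=O)[C:7]#[N+:1][O-:5].CO[C:9]#[CH:8]>>CCOC(=O)[c:7]1[n:1][o:5][c:9](OC)[cH:8]1` from the left, an ethyl ester group sits on C7, joined through its carbonyl carbon, and a methoxy group sits on C9, joined through its oxygen, while C8 carries one hydrogen. As drawn, from left to right, this step is a 1,3-dipolar cycloaddition of a nitrile oxide to an alkyne. The nitrile oxide `CCOC(=O)[C:7]#[N+:1][O-:5]` offers a chain of three reacting atoms: C7 is triple-bonded to N1, and N1 is singly bonded to O5, with a formal positive charge on N1 and a formal negative charge on O5. The alkyne `[CH:8]#[C:9]OC` has its triple bond between C8 and C9, and C8 is the terminal carbon. The product `CCOC(=O)[c:7]1[cH:8][c:9](OC)[o:5][n:1]1` is an isoxazole, a five-membered ring made of C7, N1, O5, C9 and C8, and it carries no formal charges. Two bonds are new on this side. C7-C8 forms between the ester-bearing carbon and the carbon with the hydrogen, and O5-C9 forms between the oxygen and the methoxy-bearing carbon. As drawn, no bond is gone outright: C7-N1 and C8-C9, each triple on the left, are each drawn as a double bond in the ring. The geometries come from B3LYP-D3(BJ)/def2-SVP and stay the same at both levels; reaction energies are differences between the separate, relaxed molecules of the two sides; the energies are electronic, in the gas phase. The reaction energy of this step is -93.0 kcal/mol at B3LYP-D3(BJ)/def2-SVP, -98.1 kcal/mol at ωB97M-V/def2-TZVP: the reaction energy shifts by -5.1 kcal/mol. Over 373 counted steps of this class, the median shift is -3.5 kcal/mol and eight of ten fall between -4.6 kcal/mol and -2.2 kcal/mol; among those counted, this step lies under that span. Given a further step of the class, its reaction energy at B3LYP-D3(BJ)/def2-SVP less 3.5 kcal/mol stands for the one at ωB97M-V/def2-TZVP, usually to within 1.3 kcal/mol, that span's farthest reach from its median; the margin tells how well the one level can stand in for the other in this class, not how accurate either is. Worked on this step, -93.0 kcal/mol less 3.5 kcal/mol makes -96.5 kcal/mol, against -98.1 kcal/mol at ωB97M-V/def2-TZVP; the difference, 1.6 kcal/mol, is outside the margin; the rule aside, 5.1 kcal/mol separates the value at B3LYP-D3(BJ)/def2-SVP from the value at ωB97M-V/def2-TZVP.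

How often such an estimate holds was counted on some computed cases of the class; for further cases it may hold less often.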